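In `C[C@@]1(C2CC2)C[C@@H:8]2[CH:2]=[CH:9][C@H:5]1[N:3]=[N:6]2>>C[C@@]1(C2CC2)C[CH:8]=[CH:2][CH:9]=[CH:5]1.[N:6]#[N:3]`, C8 and C5 each carry one hydrogen. C8 has a methylene group as its neighbour, and C5 has a ring carbon that bears a methyl group and a cyclopropyl group.

As drawn, from left to right, this step is a retro-Diels-Alder loss of dinitrogen from the bicyclic adduct of an azine and an alkene.

What is the molecule on the left? It is a bicycle with C8 and C5 as its bridgeheads, joined by three bridges of two atoms each. One bridge is N6 and N3, linked by a double bond. The second is C2 and C9, also linked by a double bond. The third is the methylene group and the carbon with the methyl and cyclopropyl groups.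

What stands on the right? There are two molecules. One is dinitrogen, made of N6 and N3. The other is a cyclohexadiene, a six-membered carbon ring whose two double bonds lie in a chain of four ring carbons.

Which bonds are gone, and which are new? C8-N6 breaks, and N3-C5 breaks. No pair of atoms that stands apart on the left is bonded on the right. C8-C2 rises to a double bond, and C5-C9 rises to a double bond. C9-C2 drops to a single bond. N6-N3 rises to a triple bond.

The two levels differ in how the energy is computed, not in the structures: the geometries are those of B3LYP-D3(BJ)/def2-SVP; each reaction energy is taken between the separate, relaxed molecules of the two sides; all energies are electronic energies in the gas phase.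

From B3LYP-D3(BJ)/def2-SVP to ωB97M-V/def2-TZVP this step's reaction energy goes from -35.4 kcal/mol to -38.5 kcal/mol; the shift is -3.1 kcal/mol.

Over 538 counted steps of this class, the shift has a median of -3.1 kcal/mol, eight of ten from -3.6 kcal/mol to -2.4 kcal/mol; among those counted, this step lies inside that span.

As to a further step of the class, its reaction energy at B3LYP-D3(BJ)/def2-SVP less 3.1 kcal/mol stands for the one at ωB97M-V/def2-TZVP, with a margin of 0.7 kcal/mol (how far that span reaches from its median); such a margin covers the move from one level to the other and says nothing of the error left at the second.

Worked on this step, -35.4 kcal/mol less 3.1 kcal/mol makes -38.5 kcal/mol: the value at ωB97M-V/def2-TZVP, to the tenth.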